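`C[C:4]#[N+:8][O-:5].N#CC[N:1]=[CH2:2]>>C[C:4]1=[N:8][O:5][CH2:2][N:1]1CC#N`

`[CH:4]#[N+:8][O-:5].N#CC[N:1]=[CH2:2]>>N#CC[N:1]1[CH:4]=[N:8][O:5][CH2:2]1`

Taken from left to right as drawn, the one reaction is a 1,3-dipolar cycloaddition of a nitrile oxide to an imine and so is the other.

One group separates the two reactions: the methyl member has a methyl group where the hydrogen member has a hydrogen. On the left-hand side of each stand two molecules. One is the nitrile oxide, with C4 triple-bonded to N8 and O5 attached to N8; N8 carries a positive formal charge and O5 a negative one. The other is the imine, with N1 double-bonded to C2 and a cyanomethyl group on N1. On the right-hand side stands one molecule, a five-membered ring running C4, N8, O5, C2, N1 and back to C4. Two bonds form, C4-N1 and O5-C2. The triple bond C4-N8 is a double bond on the right, N1-C2 drops to a single bond, and both formal charges are gone. On both sides, the varied group sits directly on C4, an atom whose bonds change.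

Two reaction energies within 1.0 kcal/mol of each other are too close to call; otherwise the more negative one is named as the lower; the four numbers rest on the structures optimised at B3LYP-D3(BJ)/def2-SVP; the four reaction energies are electronic energies, computed for the gas phase; one definition serves both members: right-hand side less left-hand side, taken between the separate, relaxed molecules of the two sides.

At B3LYP-D3(BJ)/def2-SVP, -41.2 kcal/mol is computed as the reaction energy of the methyl member, -40.0 kcal/mol as that of the hydrogen member; the difference comes to 1.2 kcal/mol, and the lower value belongs to the methyl member.

Taken at B3LYP-D3(BJ)/def2-TZVP, the reaction energy is -36.6 kcal/mol in the methyl member's case and -35.8 kcal/mol in the hydrogen member's; neither is named as the lower, since 0.8 kcal/mol is too close to call.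

Run the hydrogen member's reaction forwards and the methyl member's backwards, on paper: the energy of that exchange is the hydrogen member's reaction energy less the methyl member's.

Putting B3LYP-D3(BJ)/def2-TZVP in place of B3LYP-D3(BJ)/def2-SVP shifts the methyl member's reaction energy by +4.6 kcal/mol and the hydrogen member's by +4.2 kcal/mol; that takes the difference from +1.2 kcal/mol to +0.8 kcal/mol: a change of 0.4 kcal/mol.

For this class the count runs over 79 pairs, which draw on 66 reactions: by size, reaction energies shift by 5.4 kcal/mol in the median and differences change by 0.6 kcal/mol; eight in ten differences change by no more than 1.3 kcal/mol; for the 66 pairs that can be ranked at B3LYP-D3(BJ)/def2-SVP, the ranking at B3LYP-D3(BJ)/def2-TZVP is the same in 58, reversed in none and too close to call in 8; this pair is part of that count.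

If a further pair from the class is to be judged, take the difference at B3LYP-D3(BJ)/def2-TZVP to be its value at B3LYP-D3(BJ)/def2-SVP: within 1.3 kcal/mol of that value eight times out of ten; in 58 of the 66 ranked pairs the lower member stays the same; one reaction energy alone shifts by 5.4 kcal/mol in the median, at least double the 0.6 kcal/mol of a difference; the accuracy of either level is not what these counts test.

The rule, applied to this pair, misses by 0.4 kcal/mol, within the 1.3 kcal/mol allowed; at B3LYP-D3(BJ)/def2-SVP the lower reaction energy belongs to the methyl member; at B3LYP-D3(BJ)/def2-TZVP the call is too close.

How often such an estimate holds was counted on some computed cases of the class; for further cases it may hold less often.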